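`C[Si](C)(C)[C@@H:6]1[C:7](=O)[CH:1]=[C:8]1c1ccncc1`

The reactant is a four-membered ring with a carbonyl group and one double bond in it. C6 bears the trimethylsilyl group and a hydrogen. C7 bears the carbonyl oxygen and C1 a hydrogen. C8 bears a pyridine ring, joined through the carbon opposite its nitrogen, and C1 and C8 share the double bond of the ring. The step as drawn is `C[Si](C)(C)[C@@H:6]1[C:7](=O)[CH:1]=[C:8]1c1ccncc1>>C[Si](C)(C)/[CH:6]=[C:8](\c1ccncc1)[CH:1]=[C:7]=O`.

Which bonds change? C7-C6 breaks, and the ring opens. C1-C8 drops to a single bond. C8-C6 rises to a double bond, and C7-C1 rises to a double bond. The step drawn here, read from left to right, is an electrocyclic ring opening of a cyclobutenone to a vinylketene.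

How high is the barrier of this opening? And what becomes of that number when the kind of energy or the point of the count changes? The level is ωB97M-V/def2-TZVP//B3LYP-D3(BJ)/def2-SVP in the gas phase and the energies are given in electronic energy, unless something else is named; a barrier is counted from the reactant at its lowest located minimum. The calculation assigns the opening a barrier in electronic energy above the reactant at its lowest located minimum at ωB97M-V/def2-TZVP//B3LYP-D3(BJ)/def2-SVP in the gas phase that comes to 27.8 kcal/mol.

What does zero-point energy make of that count? The step has a barrier in electronic energy with zero-point energy above the reactant at its lowest located minimum at ωB97M-V/def2-TZVP//B3LYP-D3(BJ)/def2-SVP in the gas phase that comes to 26.2 kcal/mol. Put as a shift, going from electronic energy to electronic energy with zero-point energy at B3LYP-D3(BJ)/def2-SVP in the gas phase lowers the barrier, counted from the reactant at its lowest located minimum, by 1.6 kcal/mol.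

Where does enthalpy place the saddle point? The computed opening shows a barrier in enthalpy above the reactant at its lowest located minimum at ωB97M-V/def2-TZVP//B3LYP-D3(BJ)/def2-SVP in the gas phase that comes to 26.3 kcal/mol. As a shift, going from electronic energy to enthalpy at B3LYP-D3(BJ)/def2-SVP in the gas phase lowers the barrier, counted from the reactant at its lowest located minimum, by 1.5 kcal/mol.

And free energy, with every vibration treated as harmonic? The opening comes out with a barrier in free energy (harmonic, 1 atm) above the reactant at its lowest located minimum at ωB97M-V/def2-TZVP//B3LYP-D3(BJ)/def2-SVP in the gas phase that comes to 25.9 kcal/mol. Seen as a shift, going from electronic energy to free energy (harmonic, 1 atm) at B3LYP-D3(BJ)/def2-SVP in the gas phase lowers the barrier, counted from the reactant at its lowest located minimum, by 1.9 kcal/mol.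

Does the treatment of the low modes alter this free energy? With those modes handled apart, the step carries a barrier in free energy (low modes after Grimme, 1 atm) above the reactant at its lowest located minimum at ωB97M-V/def2-TZVP//B3LYP-D3(BJ)/def2-SVP in the gas phase that comes to 26.0 kcal/mol.

One choice remains within free energy. A standard state is the reference concentration at which the free energy of a dissolved species is quoted, a reference pressure being its counterpart for a gas. Referred to a concentration, the harmonic treatment gives a barrier in free energy (harmonic, 1 M) above the reactant at its lowest located minimum at ωB97M-V/def2-TZVP//B3LYP-D3(BJ)/def2-SVP in the gas phase that comes to 25.9 kcal/mol. The treatment of the low modes, referred to that concentration, gives a barrier in free energy (low modes after Grimme, 1 M) above the reactant at its lowest located minimum at ωB97M-V/def2-TZVP//B3LYP-D3(BJ)/def2-SVP in the gas phase that comes to 26.0 kcal/mol.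

From where is the count made? The reactant here is one molecule. The minimum at the reactant end of the path offers a zero of its own. In the calculation, the opening has a barrier in electronic energy above the minimum at the reactant end of the path at ωB97M-V/def2-TZVP//B3LYP-D3(BJ)/def2-SVP in the gas phase that comes to 27.8 kcal/mol.

Where does the step lead? The path ends at the open chain `C[Si](C)(C)/[CH:6]=[C:8](/[CH:1]=[C:7]=O)c1ccncc1`, with the trimethylsilyl group on C6 and the ketene carbon at C7. The opening shows a reaction energy of 2.2 kcal/mol in electronic energy between the minima at the two ends of the path at B3LYP-D3(BJ)/def2-SVP in the gas phase. The step has a reaction energy of 2.7 kcal/mol in electronic energy between the minima at the two ends of the path at ωB97M-V/def2-TZVP//B3LYP-D3(BJ)/def2-SVP in the gas phase.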